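You see exactly what the forecaster saw: `C[C@@H](O)[C@H]1C(=O)N2C(C(=O)O)=C(S[C@H]3C[C@@H](CCc4ccc(CN)cc4)[N:5](CCC[CH2:6][Br:9])C3)[C@H](C)[C@H]12>>C[C@@H](O)[C@H]1C(=O)N2C(C(=O)O)=C(S[C@H]3C[C@@H](CCc4ccc(CN)cc4)[N+:5]4(CCC[CH2:6]4)C3)[C@H](C)[C@H]12.[Br-:9]`. The first thing the forecaster thought was that the tertiary ring nitrogen N5 would attack C6 at the end of its own four-carbon arm, on the side opposite Br9. In kind, the step is a ring closure in which an amine displaces bromide from its own chain. Now read the right-hand side with me. There you find a new ring of five atoms, and its nitrogen carries a positive charge and belongs to two rings of five atoms, with a bromide anion beside it.

What did the forecaster count as the main cost? The forecaster judged charge separation to be that cost. A neutral amine and a neutral alkyl bromide would become an ammonium cation and a bromide anion, and nothing in the gas phase would ease that developing pair. What might pull the other way? Bromide should be a good leaving group, and a tertiary amine should be a strong nucleophile. The primary carbon should be open to attack, and the forecaster reasoned that the tether would hold the partners ready. From that balance the forecaster inferred a figure for the barrier.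

And the geometry? The forecaster reasoned that C6-Br9 would have to stretch so that charge could build up in the gas phase. It guessed a length for the forming bond N5-C6 at the transition state.

Now for the calculation. Behind both geometries and energies stands the neural network potential OrbMol v2. Counting starts at the path's first minimum, in gas-phase electronic energy.

How high is the climb? The calculation gives a 22.4 kcal/mol barrier for this closure. The blind forecast of 23.0 kcal/mol for the barrier lies 0.6 kcal/mol over the calculated value. The step comes with a 0.3 kcal/mol reaction energy, between the path's two minima, with the products together as an ion pair. The barrier rests on a single starting conformer.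

How far have the two bonds changed? GFN2-xTB gave the Wiberg bond orders. The calculation assigns a bond order of 0.31 for N5-C6 at the saddle and a bond order of 0.56 for C6-Br9.

Next, take the bond to the leaving bromide. The optimised structures have C6-Br9 at 1.96 Å at the reactant end and C6-Br9 at 2.49 Å at the saddle point. The forecast of 2.55 Å for C6-Br9 is 0.06 Å longer than the calculated value.

And the bond that forms? The computed geometries show N5-C6 at 1.51 Å at the product end and N5-C6 at 2.09 Å in the transition state. The guess of 2.05 Å for N5-C6 is 0.04 Å shorter than the calculated value. The potential was trained to match ωB97M-V in def2-TZVPD. The uphill reaction energy belongs to the gas phase. A polar solvent stabilises the ammonium and bromide ions, and there such a ring closure runs downhill.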